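`O=[C:7]1[CH2:4][C@:1](c2ccc(Br)cc2)(C(F)(F)F)[O:2]1`

We begin with the ring on the board. C1 carries a para-bromophenyl ring and a trifluoromethyl group, and it is bonded to the ring oxygen O2 and to the methylene carbon C4. C4 is joined to the carbonyl carbon C7, and C7 closes the four-membered ring back to O2. Here is the step we want to follow: `O=[C:7]1[CH2:4][C@:1](c2ccc(Br)cc2)(C(F)(F)F)[O:2]1>>O=[C:7]=[O:2].FC(F)(F)[C:1](c1ccc(Br)cc1)=[CH2:4]`. The step drawn here, read from left to right, is a loss of carbon dioxide from a beta-lactone ([2+2] cycloreversion to an alkene). As drawn, C1-O2 and C4-C7 break, so the ring opens into two molecules. C4-C1 rises to a double bond and O2-C7 rises to a double bond.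

What should the climb cost? The forecaster reasoned that the aryl ring would steady positive charge building at C1. It thought the trifluoromethyl group would work against that by inductive pull, and it judged that the two effects would roughly offset. It concluded that the barrier would be ordinary for a four-membered lactone and that breaking two sigma bonds in one step would keep it from being unusually low.

And the products? The forecaster expected carbon dioxide and an alkene conjugated with the aryl ring to pay for the bonds lost. It thought the trifluoromethyl group would cost the product slightly, and it judged that the fragmentation should be clearly downhill.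

Now we fix the count on the board: barriers are counted from the reactant at its lowest located minimum; unless something else is named they are given in electronic energy, in the gas phase, at ωB97M-V/def2-TZVP//B3LYP-D3(BJ)/def2-SVP. For the saddle point the calculation gives a 45.4 kcal/mol barrier in electronic energy above the reactant at its lowest located minimum at ωB97M-V/def2-TZVP//B3LYP-D3(BJ)/def2-SVP in the gas phase. The blind forecast of 38.0 kcal/mol for the barrier in electronic energy above the reactant at its lowest located minimum at ωB97M-V/def2-TZVP//B3LYP-D3(BJ)/def2-SVP in the gas phase came out 7.4 kcal/mol too low. The path has a starting point of its own, and from there we get a 45.5 kcal/mol barrier in electronic energy above the minimum at the reactant end of the path at ωB97M-V/def2-TZVP//B3LYP-D3(BJ)/def2-SVP in the gas phase.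

Now we keep the geometries and change the method. On the geometries optimised at B3LYP-D3(BJ)/def2-SVP, the saddle point's and those of the minima on both sides, the barrier in electronic energy above the reactant at its lowest located minimum in the gas phase comes to 38.0 kcal/mol at B3LYP-D3(BJ)/def2-SVP, 37.1 kcal/mol at B3LYP-D3(BJ)/6-31G(d), 46.1 kcal/mol at M06-2X/def2-TZVP, 44.4 kcal/mol at ωB97X-D/def2-TZVP and 45.4 kcal/mol at ωB97M-V/def2-TZVP. Set against the geometry's own level, going from B3LYP-D3(BJ)/def2-SVP to M06-2X/def2-TZVP//B3LYP-D3(BJ)/def2-SVP, in electronic energy in the gas phase, raises the barrier, counted from the reactant at its lowest located minimum, by 8.2 kcal/mol. In the same comparison, going from B3LYP-D3(BJ)/def2-SVP to ωB97X-D/def2-TZVP//B3LYP-D3(BJ)/def2-SVP, in electronic energy in the gas phase, raises the barrier, counted from the reactant at its lowest located minimum, by 6.4 kcal/mol. The smaller basis gets its turn too: going from B3LYP-D3(BJ)/def2-SVP to B3LYP-D3(BJ)/6-31G(d)//B3LYP-D3(BJ)/def2-SVP, in electronic energy in the gas phase, moves the barrier, counted from the reactant at its lowest located minimum, by 0.9 kcal/mol, which counts as about the same.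

Last we surround the molecule with a continuum. Going from the gas phase to a conductor-like polarizable continuum model of acetonitrile at B3LYP-D3(BJ)/def2-SVP, in electronic energy, lowers the barrier, counted from the reactant at its lowest located minimum, by 2.4 kcal/mol. Beside it, going from the gas phase to the SMD (solvation model based on density) continuum model of acetonitrile at B3LYP-D3(BJ)/def2-SVP, in electronic energy, lowers the barrier, counted from the reactant at its lowest located minimum, by 1.8 kcal/mol. The second solvent comes next: going from the gas phase to a conductor-like polarizable continuum model of toluene at B3LYP-D3(BJ)/def2-SVP, in electronic energy, lowers the barrier, counted from the reactant at its lowest located minimum, by 1.2 kcal/mol. Beside that, going from the gas phase to the SMD (solvation model based on density) continuum model of toluene at B3LYP-D3(BJ)/def2-SVP, in electronic energy, moves the barrier, counted from the reactant at its lowest located minimum, by 0.9 kcal/mol, which counts as about the same.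

Now to where the step leads. The path ends with a reaction energy of -12.7 kcal/mol in electronic energy between the minima at the two ends of the path at ωB97M-V/def2-TZVP//B3LYP-D3(BJ)/def2-SVP in the gas phase. The geometry's own level gives a reaction energy of -15.5 kcal/mol in electronic energy between the minima at the two ends of the path at B3LYP-D3(BJ)/def2-SVP in the gas phase. The two sides as separate molecules give a reaction energy of -9.2 kcal/mol in electronic energy between the separate, relaxed molecules of the two sides at ωB97M-V/def2-TZVP//B3LYP-D3(BJ)/def2-SVP in the gas phase. The blind forecast of -15.0 kcal/mol for the reaction energy in electronic energy between the separate, relaxed molecules of the two sides at ωB97M-V/def2-TZVP//B3LYP-D3(BJ)/def2-SVP in the gas phase came out 5.8 kcal/mol too low.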